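`[CuH:3]<-1<-2(<-[CH:1](=[CH2:4]2)Cn2nnc(c2)COc2ccccc2)<-[P](c2ccccc2[P]1(C)C)(C)C`

The organic partner is a terminal alkene, C1-C4, held side-on by Cu3 through both of its carbons. C4 is a bare methylene end, and C1 carries a methylene group attached to a nitrogen of a triazole ring, which in turn bears a phenoxymethyl group. The step to be discussed is this one: `[CuH:3]<-1<-2(<-[CH:1](=[CH2:4]2)Cn2nnc(c2)COc2ccccc2)<-[P](c2ccccc2[P]1(C)C)(C)C>>[Cu:3]<-1(<-[P](c2c([P]1(C)C)cccc2)(C)C)[CH2:4][CH2:1]Cn1nnc(COc2ccccc2)c1`

An arrow marks a ligand atom that lends electrons to the metal, and arrows from neighbouring carbons stand together for one side-on hold. With that reading, the question of what sits on the metal can be answered in turn. In the starting complex Cu3 carries bis(dimethylphosphino)benzene. Its phosphorus atoms stand on neighbouring carbons of the benzene ring, each with its methyl groups, and with Cu3 they complete a five-membered chelate ring. The remaining ligand on the metal is H3, a hydride bonded directly to Cu3.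

Only C1, C4 and Cu3 carry labels, and these, with H3, are the atoms to follow. In kind, the step is an insertion of an alkene into a copper-hydrogen bond that leaves copper on the end carbon. In the drawing C1-H3 forms while Cu3-H3 and Cu3-C1 break. C4 stays on Cu3, and at the end it is an alkyl carbon, with C1 now a methylene carbon that holds the former H3, C4 and the triazolylmethyl group.

The drawing leaves several matters open. Which spin state does the complex carry? The complex was taken as a singlet throughout. Which placing of copper on the alkene does this answer cover? The direction of addition was set by the drawing and not found by the calculation, and the direction with Cu3 on C1 is not told here. Which sites of the molecule were examined? No other reactive group of the molecule was tried.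

The source of energies and coordinates is OrbMol v2 (a neural network potential); the potential was trained to reproduce ωB97M-V/def2-TZVPD, and a small network, taught at that level on copper hydride insertions that leave copper on the inner carbon and on like steps at other metals, but on none that leave copper on the end carbon, corrected both geometries and energies.

What, then, does the shape do on the way from the start to the saddle point? At the start Cu3-H3 is 1.57 Å, at the saddle point 1.59 Å. Cu3-C1 is 2.09 Å at the start and 2.08 Å in the transition structure. C1-C4 is 1.37 Å at the start and 1.42 Å in the transition state. C1-H3 is 1.66 Å at the transition state. No bond lengths are given for the end, as too few were checked.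

The energies complete the answer. Barriers are counted from the starting minimum, in gas-phase electronic energy.

The path from the alkene hydride complex to the copper alkyl passes through a saddle point 7.3 kcal/mol above the start.

A single starting conformer underlies the barrier.

The end lies 21.4 kcal/mol below the start. The profile also contains a return barrier of 28.7 kcal/mol. Electronic energies hold no zero-point energy, and a hydrogen moves in this step.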